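How high is the barrier for this step, and what do the bonds look like at the transition state: `c1c(Cl)ccc(c1)C[N:6]1C[C@@H](OCCC1)COc1c(nccc1)C.c1c(F)ccc([CH2:3][Br:8])c1>>Cc1ncccc1OC[C@H]1C[N@@+:6](Cc2ccc(Cl)cc2)([CH2:3]c2ccc(F)cc2)CCCO1.[Br-:8]`?

Let us read the drawing before anything else. The substrate holds a seven-membered ring with one nitrogen and one oxygen in it. N6 is that ring nitrogen, and it carries a chlorobenzyl group besides its two ring carbons. Next to N6 in the ring stands a methylene group, and beyond it the ring carbon that bears the side chain with the pyridine ring. In the fluorobenzyl bromide, C3 bears two hydrogens, Br8 and a benzene ring with fluorine in the para position. Comparing the two sides of the drawing, N6-C3 forms and C3-Br8 breaks. In the product N6 bears four carbons and a positive charge, and Br8 is a bromide anion.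

As drawn, the step is a substitution of halide by a tertiary amine.

What would one predict from the structures alone? The forecaster reasoned that two neutral molecules must become a cation and an anion. It expected a strongly polar transition state with C3-Br8 stretched. It also expected N6-C3 to be substantially formed there. The forecaster argued that the groups around N6 should keep that forming bond from becoming short. The forecaster thought the benzylic position should help, since the ring would conjugate with the nearly planar carbon and spread the charge. It reasoned that bringing the two molecules together should add lost translational and rotational entropy as a free energy cost on top of the electronic barrier.

Now to the calculation. Take the bond to bromine, for which it has C3-Br8 measuring 1.97 Å at the start of the path. The new bond comes out with N6-C3 of length 1.55 Å at the path's product end. The saddle point between these pictures has N6-C3 measuring 1.98 Å and C3-Br8 at 2.65 Å in the transition structure. As to the new bond, the guess of 2.10 Å for N6-C3 was 0.12 Å too long. The forecast of 2.50 Å for C3-Br8 turned out 0.15 Å too short.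

GFN2-xTB provided charges and Wiberg bond orders. The two bonds being exchanged carry a bond order of 0.36 for N6-C3 at the saddle point and a bond order of 0.42 for C3-Br8. The same structure has an angle N6-C3-Br8 of 155° at the transition state.

That brings us to the height of the barrier. OrbMol v2 (a neural network potential) provided both geometries and energies. Counting starts at the separate molecules, in gas-phase free energy (298 K and 1 atm, low modes treated after Grimme), if nothing else is said. The answer to your question is a 35.0 kcal/mol barrier. The blind forecast of 28.0 kcal/mol for the barrier ended up 7.0 kcal/mol too low. The barrier is that of a single initial conformer. The potential aims to copy ωB97M-V in def2-TZVPD.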